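`c1c(F)c(OC)[c:7]c(N(C[CH:3]=[CH2:6])C(=O)N2[C@@H](CC(=O)C=C2)c2ccc(F)cc2)c1Br`

How do I reason through this ring closure from the structures alone?

Begin with one pointed question: how high is the barrier for C7 to bond to C6? Here is the reaction as drawn: `c1c(F)c(OC)[c:7]c(N(C[CH:3]=[CH2:6])C(=O)N2[C@@H](CC(=O)C=C2)c2ccc(F)cc2)c1Br>>O=C1C[C@H](N(C(=O)N2C[CH:3][CH2:6][c:7]3c2c(Br)cc(c3OC)F)C=C1)c1ccc(cc1)F`

The change drawn is a closure of a six-membered ring by an aryl radical at an allyl group.

Read the left side slowly. C7 is the aryl carbon that bears the radical. One ring neighbour of C7 carries the methoxy group, and the other carries a nitrogen. That nitrogen holds the allyl group, whose methylene is joined to C3, and C3 is double-bonded to the terminal carbon C6. The same nitrogen also holds a carbonyl group, which links it to the nitrogen of the second ring, the ring bearing the fluorophenyl group.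

Now compare the right side. C6-C7 forms, and C6-C3 becomes a single bond. In the product, C3 carries the radical.

With those two bonds in view, ask what the transition state looks like: how far apart are C6 and C7 there, and how far has C6-C3 changed? The saddle point shows C6-C7 at 2.31 Å at the transition state and a C6-C3 distance of 1.35 Å at the saddle. Next to these stands a C6-C3 distance of 1.32 Å in the path's first minimum. Then come a C6-C7 distance of 1.51 Å in the path's last minimum and a C6-C3 distance of 1.49 Å at the end of the path.

That brings us back to the opening question. For the energies, the zero is the path's first minimum, in gas-phase free energy (298 K and 1 atm, Grimme's treatment of low modes). A neural network potential named OrbMol v2 provided both geometries and energies. For this closure the calculation yields a barrier of 5.1 kcal/mol. And where does the step finish? The closure has a reaction energy that comes to -37.1 kcal/mol between the two end minima. The barrier belongs to a single starting conformer. The potential aims to copy ωB97M-V/def2-TZVPD.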